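`C[C:9]1(C)[CH:7]=[CH:8][CH:6]=[C:5](c2ccco2)[S:3]1`

Sulfur S3 has two neighbours in the ring, C9 with its two methyl groups and C5 with its furan ring: `C[C:9]1(C)[CH:7]=[CH:8][CH:6]=[C:5](c2ccco2)[S:3]1>>C[C:9](C)=[CH:7]/[CH:8]=[CH:6]\[C:5](c1ccco1)=[S:3]`. The step drawn here, read from left to right, is a six-electron ring opening of a 2H-thiopyran, in which the bond from sulfur to the saturated ring carbon breaks, to an open-chain thiocarbonyl compound with a cis middle double bond. The ring of the reactant holds S3 and five carbons. C9 is the saturated carbon, bonded to S3, C7 and both methyl groups, with no hydrogen on it. C5 carries the furan ring through the furan carbon next to the oxygen, and it too has no hydrogen. C6, C8 and C7 bear one hydrogen each. The reactant has two carbon-carbon double bonds, C7-C8 and C6-C5, joined by the single bond C8-C6. S3-C9 breaks. S3-C5 rises to a double bond, C9-C7 rises to a double bond and C8-C6 rises to a double bond, while C7-C8 and C6-C5 each drop to a single bond. In the product S3 is bonded to C5 alone, and the chain ends at C9, a double-bonded carbon with two methyl groups. On geometries from B3LYP-D3(BJ)/def2-SVP throughout: electronic energies in the gas phase, with barriers from the reactant at its lowest located minimum. From B3LYP-D3(BJ)/def2-SVP to ωB97M-V/def2-TZVP this step's barrier goes from 23.1 kcal/mol to 31.5 kcal/mol: by +8.4 kcal/mol. Computed alike, 290 steps of its class show a median move of +8.0 kcal/mol; between +7.2 kcal/mol and +8.5 kcal/mol fall eight of ten moves: this step lies inside that span. For a next step computed alike expect the barrier at ωB97M-V/def2-TZVP within 0.8 kcal/mol of its barrier at B3LYP-D3(BJ)/def2-SVP plus the class's median: it held in eight of ten or more of these steps. By themselves this step's two barriers differ by 8.4 kcal/mol; the sum comes to 31.1 kcal/mol with the median, 0.4 kcal/mol away: within the allowance. This step is itself among the 290 steps counted.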